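The trimethylsilyl member: `C[Si](C)(C)[C-:8]([CH:3]=[CH2:5])[N+:4](C)=[CH2:9]>>C[Si](C)(C)[C:8]1=[CH:3][CH2:5][CH2:9][N:4]1C`

The pentafluorophenyl member: `C[N+:4]([C-:8](c1c(F)c(F)c(F)c(F)c1F)[CH:3]=[CH2:5])=[CH2:9]>>C[N:4]1[C:8](c2c(F)c(F)c(F)c(F)c2F)=[CH:3][CH2:5][CH2:9]1`

Read from left to right, both reactions drawn here are of one class: each is a 1,5-electrocyclisation of a C-vinyl azomethine ylide.

What stays the same in both reactions is the open chain of five atoms: C5, C3, C8, N4, C9. C5 is the end methylene of a vinyl group and C3 is its neighbour, joined to it by a double bond. C3 is attached to C8, the carbon drawn with the minus charge. C8 is bonded to N4, the nitrogen drawn with the plus charge. N4 carries a methyl group and a double bond to the methylene carbon C9. One new bond forms, C9-C5, between the two ends of the chain. As drawn, no bond breaks. N4-C9 drops to a single bond, C3-C5 drops to a single bond, and C8-C3 rises to a double bond.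

The one group that is changed sits on C8. In the trimethylsilyl member it is a silicon atom carrying three methyl groups, attached to C8 through that silicon. In the pentafluorophenyl member it is a benzene ring carrying five fluorines, attached to C8 through a ring carbon. C8 stands in the middle of the chain, two bonds from C5 and two bonds from C9, and its bond to C3 is one of those that change. In each product the group is still on C8, next to N4.

The product of each member is a neutral five-membered ring with one nitrogen in it.

Either member's barrier starts from the reactant at its lowest located minimum; every barrier below is computed at B3LYP-D3(BJ)/def2-SVP in the gas phase; both kinds of energy rest on the geometries computed at B3LYP-D3(BJ)/def2-SVP, and the harmonic frequencies are computed there too; which barrier is the lower is said only for gaps over 1.0 kcal/mol; the free energies are for 298.15 K, each molecule taken as an ideal gas at 1 atm.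

In electronic energy one finds a barrier of 9.2 kcal/mol for the trimethylsilyl member and of 12.3 kcal/mol for the pentafluorophenyl member, a gap of 3.1 kcal/mol with the trimethylsilyl member as the lower.

The trimethylsilyl member's barrier stands at 8.6 kcal/mol and the pentafluorophenyl member's at 12.5 kcal/mol in free energy: the two lie 3.9 kcal/mol apart, and the trimethylsilyl member has the lower barrier.

The trimethylsilyl member's barrier moves by -0.6 kcal/mol from electronic energy to free energy, the pentafluorophenyl member's by +0.2 kcal/mol; the gap, the pentafluorophenyl member's barrier less the trimethylsilyl member's, goes from +3.1 kcal/mol to +3.9 kcal/mol: a move of 0.8 kcal/mol.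

Taking the counted pairs of the class together, 123 pairs of 79 reactions, the sizes of the moves have these medians: 0.3 kcal/mol for a barrier, 0.3 kcal/mol for a gap; for eight of ten gaps the move is 0.6 kcal/mol or less; the order that is called in electronic energy, in 61 pairs, stands in free energy in 58, is turned round in none and is too close to call in 3; this pair is one of those counted.

As for a further pair of this class, the gap in electronic energy stands for the gap in free energy, give or take 0.6 kcal/mol in eight cases of ten; the barriers themselves move no further in this class: 0.3 kcal/mol in the median against 0.3 kcal/mol; none of these numbers says how accurate the harmonic treatment is.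

This pair's gap moves by 0.8 kcal/mol, beyond the 0.6 kcal/mol that eight of ten keep; and the order stands: the lower barrier is the trimethylsilyl member's in electronic energy and in free energy.

How often such an estimate holds was counted on some computed cases of the class; for further cases it may hold less often.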